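One bond has to break in `CO[C@@:8]1(CC#N)[CH:5]=[CH:9][C:2]1=O>>CO/[C:8](CC#N)=[CH:5]\[CH:9]=[C:2]=O`: C2-C8, the ring bond between the carbonyl carbon and the carbon that carries the methoxy and cyanomethyl groups. No new bond forms between atoms that were apart. The remaining ring bonds stay in place and change their order: C2-C9 rises to a double bond, C5-C8 rises to a double bond, and C9-C5 drops to a single bond. Reading along the drawn product, C2 ends up doubly bonded both to its oxygen and to C9, while the methoxy and cyanomethyl groups remain on C8. The reactant is a four-membered ring; the product is an open chain.

As drawn, from left to right, this step is an electrocyclic ring opening of a cyclobutenone to a vinylketene.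

The saddle point and the minima on both sides were optimised at one level, B3LYP-D3(BJ)/def2-SVP, and every other level discussed here is a single point on those structures. Two questions are open. How high is the barrier of this step, and what energy separates its two sides? And how far do those two numbers differ from one level to another?

The level is B3LYP-D3(BJ)/def2-SVP in the gas phase and the energies are given in electronic energy, unless something else is named; a barrier is counted from the reactant at its lowest located minimum. For the path from the ring to the saddle point, the optimised structures give a barrier of 31.5 kcal/mol in electronic energy above the reactant at its lowest located minimum at B3LYP-D3(BJ)/def2-SVP in the gas phase. The step as a whole comes with a -9.7 kcal/mol reaction energy in electronic energy between the separate, relaxed molecules of the two sides at B3LYP-D3(BJ)/def2-SVP in the gas phase.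

The single points begin with a change of basis set. B3LYP-D3(BJ)/def2-TZVP keeps the name of the functional and brings a barrier of 30.8 kcal/mol in electronic energy above the reactant at its lowest located minimum at B3LYP-D3(BJ)/def2-TZVP//B3LYP-D3(BJ)/def2-SVP in the gas phase. For the two sides of the step, this single point yields a -10.2 kcal/mol reaction energy in electronic energy between the separate, relaxed molecules of the two sides at B3LYP-D3(BJ)/def2-TZVP//B3LYP-D3(BJ)/def2-SVP in the gas phase. Set against the level of the optimisation, in electronic energy in the gas phase, the change from B3LYP-D3(BJ)/def2-SVP to B3LYP-D3(BJ)/def2-TZVP//B3LYP-D3(BJ)/def2-SVP moves the barrier, counted from the reactant at its lowest located minimum, by 0.6 kcal/mol, which counts as about the same.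

The next single point gives a barrier of 31.9 kcal/mol in electronic energy above the reactant at its lowest located minimum at B3LYP/6-31G(d)//B3LYP-D3(BJ)/def2-SVP in the gas phase. The two sides of the step are then separated by a -7.8 kcal/mol reaction energy in electronic energy between the separate, relaxed molecules of the two sides at B3LYP/6-31G(d)//B3LYP-D3(BJ)/def2-SVP in the gas phase. Here too the comparison with the starting level can be stated: in electronic energy in the gas phase, the change from B3LYP-D3(BJ)/def2-SVP to B3LYP/6-31G(d)//B3LYP-D3(BJ)/def2-SVP moves the barrier, counted from the reactant at its lowest located minimum, by 0.5 kcal/mol, which counts as about the same.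

What do other functionals give on the same structures? Two levels remain to be read. The saddle point of this ring carries a barrier of 35.5 kcal/mol in electronic energy above the reactant at its lowest located minimum at M06-2X/6-311+G(d,p)//B3LYP-D3(BJ)/def2-SVP in the gas phase. The same single points return a -6.6 kcal/mol reaction energy in electronic energy between the separate, relaxed molecules of the two sides at M06-2X/6-311+G(d,p)//B3LYP-D3(BJ)/def2-SVP in the gas phase for the step. Against the level of the optimisation, in electronic energy in the gas phase, the change from B3LYP-D3(BJ)/def2-SVP to M06-2X/6-311+G(d,p)//B3LYP-D3(BJ)/def2-SVP raises the barrier, counted from the reactant at its lowest located minimum, by 4.1 kcal/mol.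

The last single point in this series places before the reader a barrier of 36.8 kcal/mol in electronic energy above the reactant at its lowest located minimum at ωB97X-D/def2-SVP//B3LYP-D3(BJ)/def2-SVP in the gas phase. For the step as a whole it gives a -5.1 kcal/mol reaction energy in electronic energy between the separate, relaxed molecules of the two sides at ωB97X-D/def2-SVP//B3LYP-D3(BJ)/def2-SVP in the gas phase. Measured from the starting level, in electronic energy in the gas phase, the change from B3LYP-D3(BJ)/def2-SVP to ωB97X-D/def2-SVP//B3LYP-D3(BJ)/def2-SVP raises the barrier, counted from the reactant at its lowest located minimum, by 5.4 kcal/mol.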